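What changes, atom by atom, when this diene meets this thiocarbonyl compound?

Let us start by reading the groups off the drawing, `C[C:7](=[CH2:6])[C:3](C)=[CH2:2].c1coc([C:1](c2ccco2)=[S:4])c1>>C[C:7]1=[C:3](C)[CH2:2][S:4][C:1](c2ccco2)(c2ccco2)[CH2:6]1`.

The step drawn here, read from left to right, is a hetero-Diels-Alder reaction of a diene with a thiocarbonyl compound.

On the left, the thiocarbonyl carbon C1 carries two furan rings, each bound through the ring carbon next to its oxygen, and a double bond to the sulfur S4. The sulfur carries nothing else. The other molecule on the left is a chain of four carbons, in the order C2, C3, C7, C6. C2 and C6 are its two methylene ends, with C2 double-bonded to C3 and C6 double-bonded to C7. C3 and C7 each carry one methyl group, and a single bond joins them.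

Now look at the right side, where a single molecule stands. Two bonds are new there: C6-C1 forms between one methylene end and the carbon with the furan rings, and C2-S4 forms between the other methylene end and the sulfur. No pair of bonded atoms comes apart in this step. What goes is three double bonds: C1-S4 drops to a single bond, C6-C7 drops to a single bond, and C3-C2 drops to a single bond. Meanwhile C7-C3 rises to a double bond.

The product is a six-membered ring of five carbons and one sulfur. C1 now has four single bonds, to S4, to C6 and to the two furan rings.

The geometries come from B3LYP-D3(BJ)/def2-SVP and stay the same at both levels; the comparison is of electronic energies in the gas phase; each reaction energy is taken between the separate, relaxed molecules of the two sides.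

From M06-2X/def2-TZVP to ωB97M-V/def2-TZVP this step's reaction energy goes from -29.5 kcal/mol to -34.2 kcal/mol; that is a shift of -4.7 kcal/mol.

In this class, with 160 steps counted, shifts run from -4.3 kcal/mol to -1.4 kcal/mol in eight cases of ten, with a median of -2.8 kcal/mol; among those counted, this step lies under that span.

For a further step in this class, take 2.8 kcal/mol off the value at M06-2X/def2-TZVP, and the result estimates that step's reaction energy at ωB97M-V/def2-TZVP, usually to within 1.5 kcal/mol, that span's farthest reach from its median; the margin is on the shift between the two levels alone, not on how accurate either level is; 1.5 kcal/mol of margin on a median of 2.8 kcal/mol is more than half: what carries to a further step is the direction of the shift more than its size.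

For this step the rule yields -29.5 kcal/mol less 2.8 kcal/mol, that is -32.3 kcal/mol; the calculation at ωB97M-V/def2-TZVP has -34.2 kcal/mol; the difference, 1.9 kcal/mol, is outside the margin; if the 2.8 kcal/mol is left out, the gap comes to 4.7 kcal/mol.

How often such an estimate holds was counted on some computed cases of the class; for further cases it may hold less often.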